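Let me take this slowly. The forecaster had the drawn structures, the list of bonds that change, the method and the medium. It had no energy, no distance, no bond order. I begin where it began.

The reactant is `C=[C:1]1C[N:6](C)[CH2:3][O:2]1`. It is a five-membered ring. C1 carries a methylene group outside the ring and is bonded to O2. O2 is bonded to C3, a methylene carbon. C3 is bonded to N6, which carries a methyl group. One further methylene carbon links N6 back to C1. The products are `[CH2:3]=[O:2]` and `C=[C:1]1C[N:6]1C`. I can read the changes off the drawing. N6-C1 forms. C1-O2 breaks. C3-N6 breaks. C3 and O2 stay joined and leave as the carbonyl compound. What remains is a three-membered ring of C1, N6 and the linking carbon, with the outside methylene still on C1. The reacting atoms are C1, O2, C3 and N6, a ring of four.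

Now the forecaster's reasoning. The forecaster pictured a ring contraction in which all three bonds would change at once. The forecaster reasoned that two ordinary single bonds would be traded for a carbonyl pi bond and a small ring of high energy. The product side should therefore lie well above the reactant. The forecaster concluded that the transition state would sit toward the product side, with C1-O2 expected to be long there. The forecaster thought that N6-C1 would already be formed to a good degree by then. The forecaster judged that the methyl group on N6 would help the nitrogen attack C1 only mildly. The forecaster argued that nothing else would stabilise the transition state, so a high barrier was expected.

On to the calculation. I take geometry before energy. The new bond is my starting question: how close is the nitrogen to C1 at the saddle point? The optimised structure has N6-C1 measuring 1.61 Å at the transition state. The forecast of 1.95 Å for N6-C1 came out 0.34 Å too long. For scale, the path ends with N6-C1 measuring 1.38 Å at the product end of the path.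

Next the bond to oxygen. It starts with C1-O2 measuring 1.36 Å at the reactant end of the path. At the top of the path I find C1-O2 measuring 1.92 Å at the transition state. On this distance, the forecast of 2.15 Å for C1-O2 came out 0.23 Å too long.

The third bond had no distance attached to it, but I want it for the picture. The calculation has C3-N6 measuring 1.44 Å at the reactant end of the path, then C3-N6 measuring 1.50 Å at the transition state.

How far along is each bond? I need a convention for that: the bond orders are of Wiberg's kind, in the IAO basis and the charges are IAO charges, at B3LYP-D3(BJ)/def2-SVP. With that fixed, N6-C1 has covered 64% of the way to its product bond order at the transition state. Likewise C1-O2 has covered 64% of the way to its product bond order. For the other breaking bond, C3-N6 has covered 17% of the way to its product bond order. The comparison is direct: the bond order of C1-O2 at the transition state, 0.38, is smaller than that of C3-N6, 0.87. As for sequence, along the path C1-O2 changes before C3-N6, and along the path C3-N6 lags behind N6-C1. Still, along the path the bonds change in one stage. The bond inside the departing fragment shows a bond order of 1.13 for C3-O2 at the transition state.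

A look at the charges. Oxygen goes from O2 with a charge of -0.36 e at the reactant end of the path to O2 with a charge of -0.59 e at the transition state. Nitrogen goes from N6 with a charge of -0.26 e at the reactant end of the path to N6 with a charge of -0.05 e at the transition state.

Where does that place the saddle point overall? On average the three forming and breaking bonds stand at 48% of their change in bond order. Regarding its position, the blind forecast that the transition state would be late does not hold: the transition state is central.

Energy is what remains. The convention once: unless something else is named, an energy here is an electronic energy at ωB97M-V/def2-TZVP on geometries from B3LYP-D3(BJ)/def2-SVP in the gas phase, and a barrier is counted from the minimum at the reactant end of the path. The two ends of the path are separated by a reaction energy in electronic energy between the minima at the two ends of the path at ωB97M-V/def2-TZVP//B3LYP-D3(BJ)/def2-SVP in the gas phase that comes to 45.4 kcal/mol. The climb to the saddle point comes out as an 81.4 kcal/mol barrier in electronic energy above the minimum at the reactant end of the path at ωB97M-V/def2-TZVP//B3LYP-D3(BJ)/def2-SVP in the gas phase. The blind forecast of 55.0 kcal/mol for the barrier in electronic energy above the minimum at the reactant end of the path at ωB97M-V/def2-TZVP//B3LYP-D3(BJ)/def2-SVP in the gas phase came out 26.4 kcal/mol too low.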